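`CCC(=O)[C:9]1=[C:4](c2ccccc2)[O:10][C:6](=[O:7])[C:8]1=[O:5]`

A phenyl group sits on C4 and a propanoyl group on C9, and these two carbons are the ends of the ring double bond in `CCC(=O)[C:9]1=[C:4](c2ccccc2)[O:10][C:6](=[O:7])[C:8]1=[O:5]>>CCC(=O)[C:9]([C:4](c1ccccc1)=[O:10])=[C:8]=[O:5].[C-:6]#[O+:7]`. As drawn, from left to right, this step is a loss of carbon monoxide from a furan-2,3-dione to an alpha-oxoketene. The reactant holds a five-membered ring of four carbons and one oxygen. Within it, the ring oxygen O10 links C4 to C6, a carbonyl carbon that bears O7. C6 is bonded to C8, a ketone carbon that bears O5, and C8 is bonded to C9. Neither C6 nor C8 carries a hydrogen atom, and neither does C9. The product side holds two separate molecules. One is an open-chain alpha-oxoketene, in which C9 bears the propanoyl group, a benzoyl group built from C4, O10 and the phenyl ring, and the ketene carbon C8 with its oxygen O5. The other is carbon monoxide, built from C6 and O7. Two bonds break, O10-C6 and C6-C8, and each of them ends at C6, the one ring atom that has both of its ring bonds cut. C6 leaves with O7 as its only partner. The drawing shows no bond between atoms that were unbonded in the reactant; what is new lies in the bonds that remain. O10-C4 rises to a double bond, which makes the ketone of the benzoyl group. C8-C9 rises to a double bond, the carbon-carbon bond of the ketene. C9-C4 drops to a single bond. C6-O7 rises to a triple bond. The comparison is of electronic energies in the gas phase; a reaction energy is the difference between the separate, relaxed molecules of the two sides; both levels are run on one set of geometries, from B3LYP-D3(BJ)/def2-SVP. For this step the calculation gives a reaction energy of 21.9 kcal/mol at B3LYP-D3(BJ)/def2-SVP and of 11.0 kcal/mol at ωB97M-V/def2-TZVP; the shift is -10.9 kcal/mol. In this class, with 350 steps counted, the same change of level shifts the reaction energy by -8.0 kcal/mol in the median, by -8.7 kcal/mol to -6.3 kcal/mol in eight of ten; among those counted, this step lies under that span. As to a further step of the class, its reaction energy at B3LYP-D3(BJ)/def2-SVP less 8.0 kcal/mol stands for the one at ωB97M-V/def2-TZVP, give or take 1.7 kcal/mol, as far as that span reaches from the median; it is the shift's spread that the margin measures: how near either level comes to the true value is another matter. This step by the rule: 21.9 kcal/mol less 8.0 kcal/mol comes to 13.9 kcal/mol; the calculation at ωB97M-V/def2-TZVP has 11.0 kcal/mol; the two values lie 2.9 kcal/mol apart, outside the margin.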